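What the forecaster could see: the two structures, the bonds that change, the level, the medium and the question asked. What it could not see: any number of the calculation. So start where it started, with the drawing.

The step as drawn: `C[C:2](C)=[N+:1]=[N-:7].C[C:5]#[C:4]c1cccnc1>>C[C:2]1(C)[N:1]=[N:7][C:4](c2cccnc2)=[C:5]1C`. As drawn, from left to right, this step is a 1,3-dipolar cycloaddition of a diazo compound to an alkyne. Partner A is `C[C:2](C)=[N+:1]=[N-:7]`, which bears N1, C2 and N7, and partner B is `C[C:5]#[C:4]c1cccnc1`, which bears C4 and C5.

Reading the drawing, atom by atom. C2 carries two methyl groups and stands at one end of the chain C2, N1, N7. C4 carries the pyridine ring, and C5 carries a methyl group. C2-C5 forms and N7-C4 forms, which closes a ring of five atoms: C2, N1, N7, C4 and C5. C2-N1 drops to a single bond. In the product a double bond joins N1 and N7, a second double bond joins C4 and C5, and C2 has become a quaternary centre.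

Now the forecast, for the barrier. The forecaster reasoned that the two methyl groups on C2 would raise the donor orbital of partner A. That should help with partner B and its moderately withdrawing ring. The forecaster also expected a cost from an internal alkyne with no strong acceptor. The methyl on C5 should add to that cost, and the new quaternary centre should add to it as well. Counting from the separated molecules should bring an entropic penalty for putting two molecules together. The forecaster judged this balance and named one figure for the barrier.

Then the geometry. The forecaster expected the two forming bonds to differ in length at the transition state. It reasoned that C2-C5 would be the shorter one. It argued that this bond would join the more nucleophilic end to the more electrophilic end. N7-C4 was thought to stay the longer one. The forecaster pictured a strongly exergonic step, and it inferred an early transition state from that.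

On to the calculation. At the transition state the reacting atoms form a ring of five atoms, and the saddle point comes with a single imaginary frequency of 407i cm-1. What moves in that mode? C2-C5 makes up 64% of the stretching of the two forming bonds in the imaginary mode, and N7-C4 makes up 36% of the stretching of the two forming bonds in the imaginary mode. The path has a single stage.

How far apart are the reacting atoms at the saddle point? For the carbon-carbon contact, the optimised structure has C2-C5 measuring 2.29 Å at the transition state. The forecast of 2.20 Å for C2-C5 was 0.09 Å too short, which counts as a hit. Across the ring, the nitrogen-carbon contact comes out with N7-C4 measuring 2.36 Å. The forecast of 2.50 Å for N7-C4 was 0.14 Å too long, which counts as a hit. For scale, the path ends with C2-C5 measuring 1.51 Å at the product end of the path and N7-C4 measuring 1.44 Å.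

Lengths alone leave out the electrons, so bond orders are the next thing to look at. By bond order is meant the Wiberg bond order in the IAO basis, by charge the IAO charge, at B3LYP-D3(BJ)/def2-SVP. The forming bonds stand at a C2-C5 bond order of 0.28 at the transition state and an N7-C4 bond order of 0.22. Among the bonds already present in the partners, the calculation has a C2-N1 bond order of 1.28, a C5-C4 bond order of 2.45 and an N1-N7 bond order of 2.29. And the charge on each partner? Partner A has given up 0.13 e of charge at the transition state, and partner B has taken up 0.13 e of charge at the transition state.

Next, progress along the path. C2-C5 stands at 28% of its change in bond order at the transition state, and N7-C4 stands at 20% of its change in bond order. On average the two forming bonds stand at 24% of their change in bond order. On the position of the saddle point, the blind forecast that the transition state would be early holds: the transition state is early.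

A look at the frontier orbitals of the separate partners comes before the energies. The gap from the HOMO of partner B to the LUMO of partner A at B3LYP-D3(BJ)/def2-SVP, 5.5 eV, is larger than the gap from the HOMO of partner A to the LUMO of partner B at B3LYP-D3(BJ)/def2-SVP, 4.2 eV.

Now the energies. Here the level is M06-2X/def2-TZVP//B3LYP-D3(BJ)/def2-SVP in the gas phase, energies are told in free energy (harmonic, 1 atm) and a barrier is measured from the separated molecules, save where something else is named. For the step as a whole, the calculation arrives at a reaction energy of -33.8 kcal/mol in free energy (harmonic, 1 atm) between the separate, relaxed molecules of the two sides at M06-2X/def2-TZVP//B3LYP-D3(BJ)/def2-SVP in the gas phase.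

What does a continuum medium do to the barrier? At B3LYP-D3(BJ)/def2-SVP, in electronic energy, the SMD (solvation model based on density) continuum model of toluene in place of the gas phase moves the barrier, counted from the separated molecules, by 0.9 kcal/mol: the two values count as about the same. At B3LYP-D3(BJ)/def2-SVP, in electronic energy, the SMD (solvation model based on density) continuum model of acetonitrile in place of the gas phase moves the barrier, counted from the separated molecules, by 0.4 kcal/mol: the two values count as about the same.

And how high is the barrier itself? One set of structures, the saddle point and the minima on both sides as optimised at B3LYP-D3(BJ)/def2-SVP, gives a barrier in free energy (harmonic, 1 atm) above the separated molecules in the gas phase of 25.6 kcal/mol at B3LYP-D3(BJ)/def2-SVP, 24.4 kcal/mol at B3LYP-D3(BJ)/6-31G(d), 28.8 kcal/mol at ωB97X-D/def2-SVP, 30.8 kcal/mol at ωB97X-D/def2-TZVP and 30.4 kcal/mol at M06-2X/def2-TZVP. The blind forecast of 25.0 kcal/mol for the barrier in free energy (harmonic, 1 atm) above the separated molecules at M06-2X/def2-TZVP//B3LYP-D3(BJ)/def2-SVP in the gas phase was 5.4 kcal/mol too low.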